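`FC(F)(F)[C:9]1=[CH:6][C@@H:2](F)[O:4]1>>FC(F)(F)[C:9](/[CH:6]=[CH:2]/F)=[O:4]`

`CO[C@@H:2]1[CH:6]=[C:9](C(F)(F)F)[O:4]1>>CO/[CH:2]=[CH:6]/[C:9](C(F)(F)F)=[O:4]`

Taken from left to right as drawn, the one reaction is a four-electron ring opening of a 2H-oxete and so is the other.

Both reactions have the same skeleton on the left-hand side: a four-membered ring of three carbons and one oxygen, with a trifluoromethyl group on one ring carbon and a hydrogen on each of the other two. The ring atoms, in order, are C2, C6, C9 and O4, and the ring double bond lies between C9 and C6. The trifluoromethyl group stands on C9. On the right-hand side of each reaction there is an open chain: a trifluoromethyl ketone with O4 as its carbonyl oxygen and a carbon-carbon double bond between C6 and C2. The bond changes are the same for both members. O4-C2 breaks, so the ring is gone. O4-C9 rises to a double bond. C6-C2 rises to a double bond. C9-C6 drops to a single bond. The one group that changes is the group on C2. The fluoro member carries a fluorine atom there; the methoxy member carries a methoxy group, bonded through its own oxygen. C2 is itself an atom whose bonds change, so on both sides of both reactions this group sits directly on such an atom.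

Either member's reaction energy is a difference between the reactant and the product, each at its lowest located minimum: right-hand side less left-hand side; what is compared throughout is the electronic reaction energy at B3LYP-D3(BJ)/def2-SVP; in the solvent model no structure is relaxed again: reactants and products stand as optimised in the gas phase; reaction energies are ranked with their signs, the more negative being the lower, and not ranked at 1.0 kcal/mol or less apart.

The fluoro member has a reaction energy of -27.3 kcal/mol in the gas phase, the methoxy member one of -32.5 kcal/mol; the methoxy member's reaction energy is the lower of the two, by 5.2 kcal/mol.

In a conductor-like polarizable continuum model of acetonitrile, -27.7 kcal/mol is computed as the reaction energy of the fluoro member, -34.5 kcal/mol as that of the methoxy member: a difference of 6.8 kcal/mol, and the methoxy member lies lower.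

Run the methoxy member's reaction forwards and the fluoro member's backwards, on paper: the energy of that exchange is the methoxy member's reaction energy less the fluoro member's.

The fluoro member's reaction energy shifts by -0.4 kcal/mol between the gas phase and the conductor-like model of acetonitrile; the methoxy member's shifts by -2.0 kcal/mol; with its sign, the difference is -5.2 kcal/mol before and -6.8 kcal/mol after the change, 1.6 kcal/mol apart.

Within the class (368 counted pairs from 264 reactions), this change of medium shifts a reaction energy by 1.0 kcal/mol and the difference within a pair by 0.6 kcal/mol, median sizes; in eight pairs out of ten the difference changes by at most 1.1 kcal/mol; ranking is possible in the gas phase for 303 pairs: in the conductor-like model of acetonitrile the ranking comes out the same in 289, opposite in none, too close to call in 14; this pair was itself counted.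

If a further pair from the class is to be judged, estimate the difference in the conductor-like model of acetonitrile by the one in the gas phase; eight times out of ten the two lie within 1.1 kcal/mol; the ranking is kept in 289 of 303 ranked pairs; for a single reaction energy the median shift is 1.0 kcal/mol, above the difference's 0.6 kcal/mol yet under two times that; what is measured is the change of medium, not the error of the continuum model.

This pair's own difference changes by 1.6 kcal/mol between the two settings, outside the rule's 1.1 kcal/mol; the methoxy member stays the lower member, in the gas phase and in the conductor-like model of acetonitrile.

How often such an estimate holds was counted on some computed cases of the class; for further cases it may hold less often.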